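The bonds that have to be made and broken are read from the labelled reaction `C/[N:2]=[N+:8](\C)[N-:3]c1cc(F)cc(F)c1.C[C:1]#[CH:9]>>C[N:2]1[N:8](C)[N:3](c2cc(F)cc(F)c2)[C:1](C)=[CH:9]1`. The step drawn here, read from left to right, is a 1,3-dipolar cycloaddition of an azimine to an alkyne. The azimine `C/[N:2]=[N+:8](\C)[N-:3]c1cc(F)cc(F)c1` is an open chain of three nitrogen atoms, N2, N8 and N3. N2 is a terminal nitrogen that carries a methyl group and stands in a double bond to N8. N8, the central atom, carries the second methyl group and the formal positive charge. N3, the other terminal nitrogen, is joined to N8 by a single bond, carries the formal negative charge and bears a phenyl ring with fluorine atoms at both positions meta to N3. The alkyne `[CH:9]#[C:1]C` is propyne: its triple bond joins C1, which bears a methyl group, to C9, which bears a hydrogen atom. Two bonds form in this step, N2-C9 and N3-C1, and no bond breaks as drawn. The methyl-bearing terminus N2 meets the hydrogen-bearing carbon C9, while the aryl-bearing terminus N3 meets the methyl-bearing carbon C1. In the same step N2-N8 drops to a single bond and C9-C1 drops to a double bond. At the saddle point the reacting atoms form a ring of five atoms. The product `C[C:1]1=[CH:9][N:2](C)[N:8](C)[N:3]1c1cc(F)cc(F)c1` holds a new five-membered ring of three nitrogen atoms and two carbon atoms, closed by N2-C9 and N3-C1, with a double bond between C1 and C9 and no formal charge on N8 or N3; each reacting atom keeps its methyl, aryl or hydrogen substituent. On geometries from B3LYP-D3(BJ)/def2-SVP throughout: electronic energies in the gas phase, with barriers from the separated molecules. +4.5 kcal/mol: by so much this step's barrier moves from B3LYP-D3(BJ)/def2-SVP, 12.0 kcal/mol, to B3LYP-D3(BJ)/def2-TZVP, 16.5 kcal/mol. That move has a median of +5.2 kcal/mol in its class (255 steps computed alike) and runs from +3.7 kcal/mol to +6.3 kcal/mol in eight of ten: this step lies inside that span. The barrier at B3LYP-D3(BJ)/def2-SVP with the class's median added came within 1.5 kcal/mol of the barrier at B3LYP-D3(BJ)/def2-TZVP in eight of ten or more of these steps: allow for as much on a next step of the class. On this step itself 12.0 kcal/mol with the median added gives 17.2 kcal/mol, 0.7 kcal/mol from the 16.5 kcal/mol at B3LYP-D3(BJ)/def2-TZVP: within that allowance.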